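`[Au+:3]<-1(<-[C:6]2N(C=CN2C(C)C)C(C)C)<-[C:2](C)#[C:5]1c1c(c(C2CCN(C(C3CC3)=O)[N:4]=2)ccc1)[NH2:1]`

On both sides of the step, Au3 keeps the carbene carbon C6, whose imidazole ring carries an isopropyl group on each nitrogen. The benzene ring also stays whole, with its pyrazoline ring attached through the carbon doubly bonded to N4, and the ring nitrogen bonded to N4 keeps its cyclopropyl carbonyl group. `[Au+:3]<-1(<-[C:6]2N(C=CN2C(C)C)C(C)C)<-[C:2](C)#[C:5]1c1c(c(C2CCN(C(C3CC3)=O)[N:4]=2)ccc1)[NH2:1]>>[Au:3]([C:5]1=[C:2]([NH2+:1]c2c(C3CCN([N:4]=3)C(=O)C3CC3)cccc21)C)<-[C:6]1N(C(C)C)C=CN1C(C)C`

The step is the attack of an ortho heteroatom on an aryl alkyne bound to gold. Arrows mark atoms through which ligands lend electrons to the metal, and arrows from neighbouring carbons stand for one side-on hold. The energies and coordinates were obtained with OrbMol v2 (a neural network potential).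

The ligands on Au3 at the start include a diisopropyl imidazolylidene carbene; the other ligand is the alkyne C5-C2, which links the benzene ring at C5 to a methyl group at C2. On the benzene ring, the amine nitrogen N1, carrying H1 and a second hydrogen, sits on the carbon between the carbon holding C5 and the carbon holding the pyrazoline ring. In the drawing C2-N1 forms while Au3-C2 breaks. The new ring runs through N1, C2, C5 and the benzene carbons holding C5 and N1, which gives an indole frame. At the end of the step, Au3 sits on C5 alone, C2 holds N1 and the methyl group, and N1 bears a positive charge and both its hydrogens.

The drawing leaves several matters open. How far apart are C2 and N1 at the top of the barrier, and how much of the contact between Au3 and C2 remains there? Does gold settle onto C5 during the approach? Does the carbene stay in line with C5 across the metal? Does H1 keep its contact with N4 once N1 has bonded to C2? What does the step cost, and what does it return?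

At the top of the barrier C2-N1 is 2.28 Å, in the final form 1.50 Å. Au3-C2 comes to 2.69 Å at the top of the barrier, against 2.25 Å in the starting form and 3.05 Å in the final form. Au3-C5 runs from 2.28 Å in the starting form to 2.09 Å at the top of the barrier and to 2.05 Å in the final form. The angle Au3-C5-C2 reads 104° at the top of the barrier, against 73° in the starting form and 127° in the final form. C5-C2 comes to 1.26 Å at the top of the barrier, against 1.23 Å in the starting form and 1.34 Å in the final form. At the top of the barrier the angle C6-Au3-C5 is 177°, in the final form 179°. Au3-C6 passes from 2.03 Å through 2.04 Å at the top of the barrier to 2.06 Å. The contact H1···N4 is 2.0 Å in the starting form, 2.0 Å at the top of the barrier and 2.5 Å in the final form.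

The system bears one positive charge, and the counterion was left out. OrbMol v2 aims to copy ωB97M-V/def2-TZVPD; a small network trained at this level on similar steps corrected its electronic energies. The electronic energies hold no zero-point energy. The measure is gas-phase electronic energy, from the starting minimum, where nothing else is named. The step passes through a saddle point 18.8 kcal/mol above the start in electronic energy and carries an activation barrier of 19.1 kcal/mol in free energy (298 K, one atmosphere, low modes treated after Grimme). The barrier rests on a single initial conformer. The second minimum sits 6.9 kcal/mol below the first in electronic energy. The correction enters the electronic energy only, and the thermal terms are the potential's own. The free energy of the step at 298 K comes to -3.7 kcal/mol. Only this one step of the cycle was calculated.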